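`C[C:6](c1ccccc1)([CH3:3])[O:1][CH:5]=[O:2]>>C[C:6](c1ccccc1)=[CH2:3].[O:1]=[CH:5][OH:2]`

`CC(C)[C:6](C)([CH3:3])[O:1][CH:5]=[O:2]>>CC(C)[C:6](C)=[CH2:3].[O:1]=[CH:5][OH:2]`

The two reactions drawn here belong to one class: read from left to right, each is an ester pyrolysis (syn elimination of an acid from a carboxylic or carbonic ester).

In both the phenyl member and the isopropyl member, the reactant is a formate ester of a tertiary alcohol: the formyl group, C5 with its carbonyl oxygen O2, is joined through the ester oxygen O1 to the tertiary carbon C6, and C6 also carries the methyl carbon C3 and a further methyl group. In each reaction the carbonyl oxygen O2 takes up the hydrogen H3 from C3: the H3-O2 bond forms and the H3-C3 bond breaks. The C6-O1 bond breaks in the same step. C3-C6 rises to a double bond, O1-C5 rises to a double bond, and C5-O2 drops to a single bond. The reacting atoms O2, C5, O1, C6, C3 and H3 form a ring of six atoms at the transition state. The one group that is changed is the fourth substituent on C6: a phenyl ring in the phenyl member, an isopropyl group in the isopropyl member. It sits directly on a reacting atom, C6, and none of its own bonds changes. The products are formic acid and an alkene with its double bond between C3 and C6: alpha-methylstyrene from the phenyl member, and from the isopropyl member the alkene bearing methyl and isopropyl groups on C6.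

Electronic energy and the gas phase apply to every barrier here; gaps of 1.0 kcal/mol or less are left uncalled; the geometries come from B3LYP-D3(BJ)/def2-SVP for both levels; for either member a barrier is the height above the reactant at its lowest located minimum. At B3LYP/def2-SVP the barrier is 37.8 kcal/mol for the phenyl member and 38.9 kcal/mol for the isopropyl member; the phenyl member's is the lower by 1.1 kcal/mol. The barriers at B3LYP-D3(BJ)/def2-SVP are 37.7 kcal/mol for the phenyl member and 38.7 kcal/mol for the isopropyl member; with 1.0 kcal/mol between the two, the barriers are too close to call. The barriers move by -0.1 kcal/mol for the phenyl member and by -0.2 kcal/mol for the isopropyl member between B3LYP/def2-SVP and B3LYP-D3(BJ)/def2-SVP; the isopropyl member's barrier less the phenyl member's makes a gap of +1.1 kcal/mol before the change and of +1.0 kcal/mol after, a move of 0.1 kcal/mol. Over 195 counted pairs, made of 212 reactions of this class, a gap moves by 0.3 kcal/mol in the median where a barrier moves by 0.4 kcal/mol (sizes alone), and by 0.9 kcal/mol or less in eight pairs of ten; of the 143 pairs whose gap is called at B3LYP/def2-SVP, the order at B3LYP-D3(BJ)/def2-SVP is the same in 132, the reverse in none and too close to call in 11; this pair is one of those counted. If a further pair of this class is in question, the gap at B3LYP-D3(BJ)/def2-SVP is usually found within 0.9 kcal/mol of the gap at B3LYP/def2-SVP; a single barrier moves further, though by less than twice as much: 0.4 kcal/mol in the median against 0.3 kcal/mol; these numbers are on the change of level alone, not on how true either level is. This pair's own move of the gap, 0.1 kcal/mol, lies within the 0.9 kcal/mol that covers eight cases of ten; the pair's order, called at B3LYP/def2-SVP, comes too close to call at B3LYP-D3(BJ)/def2-SVP.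

How often such an estimate holds was counted on some computed cases of the class; for further cases it may hold less often.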